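`C[Si](C)(C)[C:6](=[CH2:1])[CH-:3][N+:7]#[C:2]C>>C[Si](C)(C)[C:6]1=[CH:3][N:7]=[C:2](C)[CH2:1]1`

`C[C:2]#[N+:7][CH-:3][C:6](C1CCCC1)=[CH2:1]>>C[C:2]1=[N:7][CH:3]=[C:6](C2CCCC2)[CH2:1]1`

Taken from left to right as drawn, the one reaction is a 1,5-electrocyclisation of a C-vinyl nitrile ylide and so is the other.

The single change between the two structures is the group on C6: a trimethylsilyl group in the trimethylsilyl member, a cyclopentyl group in the cyclopentyl member. On the left-hand side of each reaction stands an open chain. C1 is a methylene end, double-bonded to C6; C6 is joined to C3, which bears the formal negative charge; C3 is joined to N7, which bears the formal positive charge; and N7 is triple-bonded to C2, which carries a methyl group. On the right-hand side stands an uncharged five-membered ring of C1, C6, C3, N7 and C2. The new bond is C2-C1, and it closes the ring. As drawn, no bond is gone. C6-C1 drops to a single bond, C3-C6 rises to a double bond, and C2-N7, triple on the left, is double on the right. The changed group sits directly on C6 on both sides, an atom whose bonds change, and C6 is bonded to C1, one end of the new bond.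

The four numbers rest on the structures optimised at B3LYP-D3(BJ)/def2-SVP; a reaction energy is, for both members, the difference between the reactant and the product, each at its lowest located minimum, left-hand side subtracted from right-hand side; gas phase and electronic energy are common to the four reaction energies; two reaction energies within 1.0 kcal/mol of each other are too close to call; otherwise the more negative one is named as the lower.

At B3LYP/def2-SVP the trimethylsilyl member shows a reaction energy of -43.3 kcal/mol, the cyclopentyl member one of -41.1 kcal/mol: a difference of 2.2 kcal/mol, and the trimethylsilyl member lies lower.

For the reaction energy at B3LYP-D3(BJ)/def2-SVP the calculation returns -42.3 kcal/mol for the trimethylsilyl member and -41.0 kcal/mol for the cyclopentyl member, so that the trimethylsilyl member lies 1.3 kcal/mol lower.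

Subtracting the trimethylsilyl member's reaction energy from the cyclopentyl member's gives the energy of a formal exchange: the cyclopentyl member's reaction forwards, the trimethylsilyl member's backwards.

The step from B3LYP/def2-SVP to B3LYP-D3(BJ)/def2-SVP changes the reaction energy of the trimethylsilyl member by +1.0 kcal/mol and that of the cyclopentyl member by +0.1 kcal/mol; that takes the difference from +2.2 kcal/mol to +1.3 kcal/mol: a change of 0.9 kcal/mol.

Within the class (112 counted pairs from 98 reactions), 0.5 kcal/mol is the median size of a difference's change, 0.9 kcal/mol that of a reaction energy's shift; in eight pairs out of ten the change is 1.0 kcal/mol or less; 85 pairs can be ranked at B3LYP/def2-SVP, and at B3LYP-D3(BJ)/def2-SVP the ranking is unchanged in 77, reversed in none and lost, as too close, in 8; that count includes this pair.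

Looking ahead to the next pair of this class, no correction is applied: the difference at B3LYP/def2-SVP is taken over at B3LYP-D3(BJ)/def2-SVP, and eight times out of ten that misses by 1.0 kcal/mol or less; the ranking is kept in 77 of 85 ranked pairs; single reaction energies are shifted more, but less than twice as much: 0.9 kcal/mol against 0.5 kcal/mol in the median; what is measured is the change of level, not the error of either level.

The rule, applied to this pair, misses by 0.9 kcal/mol, within the 1.0 kcal/mol allowed; the trimethylsilyl member stays the lower member, at B3LYP/def2-SVP and at B3LYP-D3(BJ)/def2-SVP.

How often such an estimate holds was counted on some computed cases of the class; for further cases it may hold less often.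

B3LYP-D3(BJ)/def2-SVP puts the reaction energies too high: on the same geometries ωB97M-V/def2-TZVP gives -52.1 kcal/mol for the trimethylsilyl member and -49.9 kcal/mol for the cyclopentyl member.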